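`C[C:5](=O)[CH:1](C)C.N[N:6]=[CH2:9]`

Student: Which bonds change in this step, how high is its barrier, and what margin do I keep on a further step of the same sort?

Tutor: The ring in which the bonds change is made of four reacting atoms at the saddle point, C1, C5, N6 and C9, and it belongs to this reaction: `C[C:5](=O)[CH:1](C)C.N[N:6]=[CH2:9]>>C[C:5](=O)[N:6](N)[CH2:9][CH:1](C)C`. In this step, as in every member of its class, a carbon-carbon bond forms, a carbon-nitrogen bond forms, a carbon-carbon bond breaks and a carbon-nitrogen double bond becomes a single bond; the members are steps that start from two molecules, all from a public data set and recomputed here. The sorting looks at the changing bonds and at which of them share an atom, at nothing beyond in the molecules; the members hold up to 10 non-hydrogen atoms.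

Take the two molecules one at a time. The first is a ketone. Its carbonyl carbon C5 carries the oxygen, a methyl group and C1, and C1 is a carbon with one hydrogen and two methyl groups. The second is the hydrazone of formaldehyde: C9 is a methylene end, doubly bonded to N6, and N6 carries an amino group. Each molecule brings two atoms to the changes, C1 and C5 from the ketone, C9 and N6 from the hydrazone. C1-C5, the single bond between the carbonyl carbon and its branched neighbour, breaks. C1-C9 forms and joins that branched carbon to the methylene end. C5-N6 forms and joins the carbonyl carbon to the nitrogen with the amino group. C9-N6 drops to a single bond. New in the product is a nitrogen with three neighbours: N6 bears the acetyl group through C5, the amino group and C9, and C9 now bears C1, which makes an isobutyl group on that nitrogen.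

The two barriers are taken from the separated molecules; one level serves throughout, B3LYP-D3(BJ)/def2-SVP, for geometries and harmonic frequencies too; free energies are for ideal gases at 1 atm each, 298.15 K; in this class two molecules meet at the saddle point. A free energy of activation holds more than the electronic barrier: the changes in zero-point energy and thermal enthalpy, and the entropy change times minus the temperature. In free energy the barrier of this step reads 82.7 kcal/mol, in electronic energy 69.0 kcal/mol: they differ by the correction, +13.7 kcal/mol. By itself the entropy term is +13.6 kcal/mol: two molecules that moved freely are one unit at the saddle point, and that motion is now vibration. Among 41 steps of this class the correction runs from +12.0 kcal/mol to +14.2 kcal/mol in four cases of five, with +13.5 kcal/mol as its median; the step told here lies inside that range. The rule to carry over: electronic barrier plus 13.5 kcal/mol gives the barrier in free energy, within 1.5 kcal/mol for at least four in five counted steps. Tried on this step: 69.0 kcal/mol and 13.5 kcal/mol add up to 82.5 kcal/mol; the calculation gives 82.7 kcal/mol: 0.2 kcal/mol off, inside the margin.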